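A vinyl group sits on one reacting carbon of the ketene and an ethoxy group on one reacting carbon of the alkene, as the drawing shows: `C=C[CH:9]=[C:4]=O.CCO[CH:1]=[CH2:5]>>C=C[C@@H:9]1[C:4](=O)[C@@H:1](OCC)[CH2:5]1`. As drawn, from left to right, this step is a [2+2] cycloaddition of a ketene with an alkene to a cyclobutanone.

Start with the left-hand molecule, `C=C[CH:9]=[C:4]=O`. Its ketene unit runs from C9 through C4 to the oxygen, with a double bond at each link. C4 carries that oxygen and is bonded to nothing else beyond C9. C9 carries one hydrogen and the vinyl group, and the double bond of that vinyl group appears unchanged on both sides of the drawing.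

The other molecule, `CCO[CH:1]=[CH2:5]`, is ethyl vinyl ether. Its double bond joins C1 and C5. C1 carries one hydrogen and the ethoxy group, attached through its oxygen. C5 is a plain methylene end with two hydrogens.

The labels tell a synthetic chemist what joins what. The ketene carbon C4 bonds to C1, the carbon with the ethoxy group, and C4-C1 forms. C9, the carbon with the vinyl group, bonds to the methylene end, and C9-C5 forms. In the same step, C9-C4 drops to a single bond and C1-C5 drops to a single bond.

The product, `C=C[C@H:9]1[CH2:5][C@H:1](OCC)[C:4]1=O`, has one new ring of four carbons: C9, C4, C1 and C5. C4 is now a ring ketone carbon, C9 keeps its vinyl group and hydrogen, C1 keeps its ethoxy group and hydrogen, and C5 is a ring methylene. C9 and C1 are both drawn as stereocentres.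

Both barriers are electronic energies in the gas phase, counted from the separated molecules, on geometries from B3LYP-D3(BJ)/def2-SVP. This step's barrier is 28.1 kcal/mol at M06-2X/def2-TZVP and 28.0 kcal/mol at ωB97M-V/def2-TZVP: it moves by -0.1 kcal/mol. The 87 steps of its class computed alike show +0.1 kcal/mol in the median for that change, eight of ten between -0.5 kcal/mol and +0.5 kcal/mol: this step lies inside that span. A small median move, +0.1 kcal/mol: what counts on a next step of this class computed alike is the allowance, 0.6 kcal/mol around the barrier at M06-2X/def2-TZVP with the median added: it held in eight of ten or more of these steps. This step's own sum, 28.2 kcal/mol, misses its barrier at ωB97M-V/def2-TZVP by 0.2 kcal/mol: within the allowance; taken as it is, the barrier at M06-2X/def2-TZVP misses that at ωB97M-V/def2-TZVP by 0.1 kcal/mol; this step is itself among the 87 steps counted.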